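`CN1[CH2:3][C:2](Cl)=[C:5](C)[CH2:4]1>>Cn1[cH:3][c:2](Cl)[c:5](C)[cH:4]1.[H][H]`

`CC(C)[C:2]1=[C:5](C)[CH2:4]N(C)[CH2:3]1>>CC(C)[c:2]1[c:5](C)[cH:4]n(C)[cH:3]1.[H][H]`

As drawn, from left to right, either reaction is a loss of dihydrogen from a five-membered ring (a 1,4-elimination across the ring).

Single change between the two: the chloro member has a chlorine atom on C2, the isopropyl member an isopropyl group on that same atom. Each reactant is a five-membered ring of one nitrogen and four carbons. The nitrogen carries a methyl group and is bonded to the two ring methylene carbons, C3 and C4. C3 is bonded to C2, C4 is bonded to C5, and C2 and C5 share the ring's one double bond. C5 carries a methyl group. H3 sits on C3 and H4 on C4. In both members, H3-H4 forms, while H3-C3 and C4-H4 break. In the drawn products, C3-C2 rises to a double bond, C5-C4 rises to a double bond, and C2-C5 drops to a single bond. The changed group is on C2, which holds no reacting hydrogen: C2 is directly bonded to C3, the carbon that gives up H3. Each member ends as dihydrogen plus a pyrrole with methyl groups on the nitrogen and on C5, and with its own group on C2.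

A barrier means, for both members, the height above the reactant at its lowest located minimum; one set of geometries, from B3LYP-D3(BJ)/def2-SVP, serves both levels; gaps of 1.0 kcal/mol or less are left uncalled; electronic energy and the gas phase apply to every barrier here.

At M06-2X/def2-TZVP one finds a barrier of 51.2 kcal/mol for the chloro member and of 49.8 kcal/mol for the isopropyl member: the two lie 1.4 kcal/mol apart, and the isopropyl member has the lower barrier.

At ωB97M-V/def2-TZVP, the chloro member has a barrier of 50.2 kcal/mol and the isopropyl member one of 48.9 kcal/mol, a gap of 1.3 kcal/mol with the isopropyl member as the lower.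

The chloro member's barrier moves by -1.0 kcal/mol from M06-2X/def2-TZVP to ωB97M-V/def2-TZVP, the isopropyl member's by -0.9 kcal/mol: the gap (the isopropyl member's barrier less the chloro member's) goes from -1.4 kcal/mol to -1.3 kcal/mol and so moves by 0.1 kcal/mol.

Among 213 counted pairs that 178 reactions of the class form, a barrier's move has a median size of 1.1 kcal/mol, a gap's move one of 0.1 kcal/mol, and eight of ten gaps move by no more than 0.2 kcal/mol; among the 75 pairs with a called gap at M06-2X/def2-TZVP the order is the same at ωB97M-V/def2-TZVP for 65, the other way round for none and too close to call for 10; the count takes in this pair too.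

Should a further pair of this class come up, the estimate of the gap at ωB97M-V/def2-TZVP is the gap at M06-2X/def2-TZVP, to within 0.2 kcal/mol in eight cases of ten; a barrier by itself moves by 1.1 kcal/mol in the median, at least twice as far as a gap (0.1 kcal/mol); these numbers leave aside how near either level comes to the truth.

The gap of this pair moves by 0.1 kcal/mol, which lies within the 0.2 kcal/mol that covers eight cases of ten; the pair's order holds: the isopropyl member has the lower barrier at M06-2X/def2-TZVP and at ωB97M-V/def2-TZVP.

How often such an estimate holds was counted on some computed cases of the class; for further cases it may hold less often.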